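A: Looking at `C[O:8][NH:3][C:5](C)(N)[CH2:4]C>>C[O:8][C:5](C)(N)[NH:3][CH2:4]C`, the forecaster thought of a double migration between the neighbouring atoms C5 and N3.

B: Read the drawing for me before we go on. What sits where?

A: On the left, C5 carries a methyl group, an amino group, N3 and C4, the methylene end of an ethyl group. N3 carries one hydrogen and O8 of a methoxy group. On the right, the ethyl group stands on N3 and the methoxy group on C5, while the methyl and amino groups stay on C5.

B: Which bonds change?

A: C5-C4 and N3-O8 break, C4-N3 and C5-O8 form, and the reacting atoms make a ring of four at the transition state.

B: What did the forecaster make of that ring?

A: The forecaster reasoned that two bonds going and two coming in one small ring would be costly.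

B: Was there anything to soften that?

A: The forecaster argued that a weak nitrogen-oxygen bond would give way to a strong carbon-oxygen bond, and that a carbon-nitrogen bond would make up for the lost carbon-carbon bond. It also expected the lone pairs of the amino group and of N3 to ease the swap. The shift of the alkyl group to nitrogen should stay demanding. The forecaster judged that these effects would temper the cost without removing it.

B: And the shape of the saddle point?

A: The forecaster reasoned that both migrating groups would stand about equidistant from old and new partners, which would make the transition state central. It expected the forming C4-N3 and C5-O8 bonds to be stretched beyond their final lengths.

B: Then to the calculation. Is there a true saddle point?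

A: The optimised structure has a single imaginary frequency of 648i cm-1, and the path has a single stage.

B: What moves in that mode?

A: N3-O8 makes up 39% of the stretching of the four forming and breaking bonds in the imaginary mode, and C4-N3 makes up 37% of the stretching of the four forming and breaking bonds in the imaginary mode. Beside these, C5-C4 makes up 18% of the stretching of the four forming and breaking bonds in the imaginary mode, and C5-O8 makes up 6% of the stretching of the four forming and breaking bonds in the imaginary mode.

B: Now the energies. What are the terms?

A: The level is ωB97M-V/def2-TZVP//B3LYP-D3(BJ)/def2-SVP in the gas phase and the energies are given in electronic energy, unless something else is named; a barrier is counted from the minimum at the reactant end of the path.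

B: What separates the two ends of the path?

A: The step comes with a -30.2 kcal/mol reaction energy in electronic energy between the minima at the two ends of the path at ωB97M-V/def2-TZVP//B3LYP-D3(BJ)/def2-SVP in the gas phase.

B: And the climb?

A: The barrier in electronic energy above the minimum at the reactant end of the path in the gas phase, always with the saddle point and the minima on both sides as optimised at B3LYP-D3(BJ)/def2-SVP, comes to 66.2 kcal/mol at B3LYP-D3(BJ)/def2-SVP, 77.6 kcal/mol at M06-2X/def2-TZVP and 76.2 kcal/mol at ωB97M-V/def2-TZVP. The blind forecast of 45.0 kcal/mol for the barrier in electronic energy above the minimum at the reactant end of the path at ωB97M-V/def2-TZVP//B3LYP-D3(BJ)/def2-SVP in the gas phase came out 31.2 kcal/mol too low.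

B: Go to the new bonds. What about the one to the ethyl carbon?

A: The path offers a C4-N3 distance of 1.46 Å at the product end of the path and a C4-N3 distance of 2.11 Å at the transition state. The forecast of 2.05 Å for C4-N3 came out 0.06 Å too short, which counts as a hit.

B: And the bond to the methoxy oxygen?

A: Here the computed path has a C5-O8 distance of 1.43 Å at the product end of the path and a C5-O8 distance of 2.43 Å at the transition state. The forecast of 1.95 Å for C5-O8 came out 0.48 Å too short.

B: The two bonds that break?

A: The pair shows a C5-C4 distance of 1.54 Å at the reactant end of the path and an N3-O8 distance of 1.43 Å. The same pair then shows a C5-C4 distance of 2.21 Å at the transition state and an N3-O8 distance of 2.05 Å. O8 thus stands nearer to N3 than to C5, whereas the forecaster had expected it to be about equidistant from the two.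

B: Do the charges on the atoms shift?

A: Bond orders are Wiberg bond orders in the IAO basis and charges are IAO charges, at B3LYP-D3(BJ)/def2-SVP. The oxygen shows a charge of -0.33 e on O8 at the reactant end of the path and a charge of -0.63 e on O8 at the transition state. The carbon receiving it shows a charge of 0.24 e on C5 at the reactant end of the path and a charge of 0.38 e on C5 at the transition state.

B: How far has each bond come?

A: The bond order of C4-N3 at the transition state, 0.34, is larger than that of C5-O8, 0.05, and the bond order of C5-C4 at the transition state, 0.26, is smaller than that of N3-O8, 0.32. On the forming side, C4-N3 has covered 34% of the way to its product bond order at the transition state, and C5-O8 has covered 4% of the way to its product bond order. On the breaking side, C5-C4 has covered 74% of the way to its product bond order, and N3-O8 has covered 69% of the way to its product bond order.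

B: And over all four?

A: On average the four forming and breaking bonds stand at 45% of their change in bond order. The blind forecast that the transition state would be central holds: the transition state is central.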